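`C[C:3]#[N+:7][CH2-:1].CCC/[CH:6]=[CH:2]\C`

What does one group on C6 do to the barrier of this ring closure? I start with the propyl member, drawn with its labels: `C[C:3]#[N+:7][CH2-:1].CCC/[CH:6]=[CH:2]\C>>CCC[C@H:6]1[C:3](C)=[N:7][CH2:1][C@H:2]1C`. I read the partners one at a time. In `[CH2-:1][N+:7]#[C:3]C` a methylene end, C1, carries the formal negative charge and is bonded to N7. N7 carries the formal positive charge and is triply bonded to C3, and C3 holds a methyl group. In `C/[CH:2]=[CH:6]\CCC` C2 is double-bonded to C6. C2 holds a methyl group. C6 holds the propyl group. Two bonds form: C3-C6 and C1-C2. C6-C2 drops to a single bond, and C3-N7 drops to a double bond. The product `CCC[C@H]1C(C)=NC[C@H]1C` has a five-membered ring.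

Now the second member: `C[C:3]#[N+:7][CH2-:1].C/[CH:2]=[CH:6]\C1CCC1>>C[C:3]1=[N:7][CH2:1][C@H:2](C)[C@@H:6]1C1CCC1`. C6 holds a cyclobutyl group in place of the propyl group. Nothing else differs. I place the change exactly: it stands on C6, an atom that gains a bond. C2 stands next to that atom. I commit to that reading and put my questions. How high is the barrier in each member? How far has each new bond come at the transition state? Where does the step end?

I take the barrier now. What follows is electronic energy at ωB97M-V/def2-TZVP on geometries from B3LYP-D3(BJ)/def2-SVP in the gas phase, with each barrier counted from the separated molecules, wherever nothing else is named. For this pair of groups, going from the cyclobutyl member to the propyl member raises the barrier in electronic energy above the separated molecules at ωB97M-V/def2-TZVP//B3LYP-D3(BJ)/def2-SVP in the gas phase by 1.2 kcal/mol, from 7.6 kcal/mol to 8.8 kcal/mol.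

Next I look inside each transition state. By bond order is meant the Wiberg bond order in the IAO basis, at B3LYP-D3(BJ)/def2-SVP. The group stands on C6. The bond to ask about is therefore C3-C6, then C1-C2. How do the two compare in the propyl member? In the calculation, at the transition state of the propyl member, C3-C6 and C1-C2 are about equally far along. I ask the same of the cyclobutyl member. Here, C1-C2 and C3-C6 are about equally far along at the transition state of the cyclobutyl member. Now I set the two members side by side: the two members are about the same in the mean share of their change in bond order that the two forming bonds have made, the share of its change in bond order that C3-C6 has made, the share of its change in bond order that C1-C2 has made and the synchronicity, all at the transition state. Where on the path does this point lie? The transition state is early in both members.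

I move on to the end of the step, the two five-membered rings. The computed result is that the reaction energy in electronic energy between the separate, relaxed molecules of the two sides at ωB97M-V/def2-TZVP//B3LYP-D3(BJ)/def2-SVP in the gas phase for the cyclobutyl member, -77.7 kcal/mol, and that for the propyl member, -77.4 kcal/mol, are about the same.

I go back to the barrier once again, on the level of the geometries. The barrier in electronic energy above the separated molecules at B3LYP-D3(BJ)/def2-SVP in the gas phase for the propyl member, 6.0 kcal/mol, is higher than that for the cyclobutyl member, 4.8 kcal/mol.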